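We begin with what the forecaster had in front of it: the structures, the bonds that change, the level, the medium and the question, and not one number from the calculation. Here is the step as it stands on our board: `C=[C:7]1[O:1][C:3](=O)[C@@:2]1(C)COC(C)=O>>C=[C:7]=[O:1].CC(=O)OC[C:2](C)=[C:3]=O`.

As drawn, from left to right, this step is a [2+2] cycloreversion of a 4-alkylidene beta-lactone to two ketenes.

Let us walk round the ring of `C=[C:7]1[O:1][C:3](=O)[C@@:2]1(C)COC(C)=O` slowly. The ring has four members. Going round it we meet C7, O1, C3 and C2, and then we are back at C7. C7 carries the exocyclic methylene, C3 carries the carbonyl oxygen, and C2 is quaternary, with a methyl group and an acetoxymethyl group. Two bonds break, C2-C7 and C3-O1. C2-C3 rises to a double bond in `CC(=O)OCC(C)=C=O`, and O1-C7 rises to a double bond in `C=C=O`.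

The forecaster reasoned from the reverse direction. It pictured the head-to-tail dimerization as attack of the terminal carbon of one ketene on the central carbon of the other. It reasoned that the carbon-carbon bond would form first in that direction and that the carbon-oxygen bond would close late. Read our way round, C3-O1 should then be the bond most advanced in breaking, with C2-C7 lagging and still fairly short. The forecaster thought the groups on C2 would lower the barrier somewhat, and it expected the remote ester group to do little. The forecaster judged that opening the ring to two ketenes would cost energy overall. Such a step should place the transition state toward the product side, so both breaking bonds should be considerably stretched. The forecaster concluded that the transition state would be late, and it guessed a barrier and a length for each of the two breaking bonds.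

Now we turn to the calculation, and we take our time over it. Let us fix the ground for the energies: what follows is electronic energy at ωB97M-V/def2-TZVP on geometries from B3LYP-D3(BJ)/def2-SVP in the gas phase wherever nothing else is named, with each barrier counted from the minimum at the reactant end of the path. How far apart do the two ends of the path lie? We write down a reaction energy of 25.7 kcal/mol in electronic energy between the minima at the two ends of the path at ωB97M-V/def2-TZVP//B3LYP-D3(BJ)/def2-SVP in the gas phase. And the climb to the saddle point? With the saddle point and the minima on both sides kept as optimised at B3LYP-D3(BJ)/def2-SVP, the barrier in electronic energy above the minimum at the reactant end of the path in the gas phase comes to 44.1 kcal/mol at B3LYP-D3(BJ)/def2-SVP, 44.3 kcal/mol at B3LYP-D3(BJ)/6-31G(d), 48.1 kcal/mol at M06-2X/6-31G(d), 48.4 kcal/mol at PBE0-D3(BJ)/def2-SVP and 44.7 kcal/mol at ωB97M-V/def2-TZVP. The blind forecast of 44.0 kcal/mol for the barrier in electronic energy above the minimum at the reactant end of the path at ωB97M-V/def2-TZVP//B3LYP-D3(BJ)/def2-SVP in the gas phase lies 0.7 kcal/mol under the calculated value and counts as a hit.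

On to the geometry, one ring bond at a time. We start with C2-C7. The path opens with a C2-C7 distance of 1.52 Å at the reactant end of the path and reaches a C2-C7 distance of 1.68 Å at the transition state. The forecast of 1.90 Å for C2-C7 is 0.22 Å longer than the calculated value.

Next comes C3-O1. This ring bond runs from a C3-O1 distance of 1.39 Å at the reactant end of the path to a C3-O1 distance of 2.47 Å at the transition state. The forecast of 2.10 Å for C3-O1 is 0.37 Å shorter than the calculated value.

For the look of the transition state we need a convention: bond orders are Wiberg bond orders in the IAO basis and charges are IAO charges, at B3LYP-D3(BJ)/def2-SVP. Take the oxygen of the ring, where we note -0.32 e on O1 at the reactant end of the path and -0.56 e on O1 at the transition state. Its partner across the breaking bond shows 0.52 e on C3 at the reactant end of the path and 0.58 e on C3 at the transition state.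

How far has each bond come? On the board go C2-C7 with a bond order of 0.68 and C3-O1 with a bond order of 0.10. Beside them stand C2-C3 with a bond order of 1.15 and O1-C7 with a bond order of 1.46. As a share of the whole path, C2-C7 has made 30% of its change in bond order, and C3-O1 has made 90% of its change in bond order. On average the two breaking bonds stand at 60% of their change in bond order. The blind forecast that the transition state would be late does not hold: this is a central transition state.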